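The reactant `C/C(c1ccncc1)=[C:4]1/[CH2:6][C:7](=O)[O:1]1` is a four-membered lactone, and its ring holds O1, C4, C6 and C7. C4 carries an exocyclic double bond to a carbon that bears a methyl group and a pyridyl ring. C6 is a methylene group. C7 is the carbonyl carbon of the ester group, and O1 joins C7 to C4.

The ring can open in two ways, and each way splits it into two cumulated fragments. The loss of carbon dioxide is drawn as `C/C(c1ccncc1)=[C:4]1/[CH2:6][C:7](=O)[O:1]1>>CC(c1ccncc1)=[C:4]=[CH2:6].O=[C:7]=[O:1]`. On this path C6-C7 and O1-C4 break, C6-C4 rises to a double bond and C7-O1 rises to a double bond, leaving an allene beside carbon dioxide. The loss of a ketene is drawn as `C/C(c1ccncc1)=[C:4]1/[CH2:6][C:7](=O)[O:1]1>>CC(c1ccncc1)=[C:4]=[O:1].O=[C:7]=[CH2:6]`. Here C6-C4 and C7-O1 break, while C6-C7 and O1-C4 rise to double bonds, leaving the substituted ketene `CC(=[C:4]=[O:1])c1ccncc1` beside the parent ketene `C=C=O`. Each ring bond that breaks on one path rises to a double bond on the other. On both paths the exocyclic double bond at C4 stays drawn as a double bond.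

Working from the structures alone, the forecaster reasoned that C7-O1 would be the weakest bond of the ring. It thought that the lone pairs on O1 would be set up to become the new carbonyl. The ketene formed at C4 should gain from conjugation with the pyridyl ring and from the methyl group. The forecaster argued that O1-C4 would resist cleavage because the lone pair of O1 would be delocalised into the exocyclic double bond. The forecaster thought that the allene would force a twisted geometry, and that the pyridyl ring would lose its conjugation with the new cumulene until late. The forecaster expected that the loss of a ketene would have the lower barrier, and it guessed a size for the gap.

What follows is electronic energy at ωB97M-V/def2-TZVP on geometries from B3LYP-D3(BJ)/def2-SVP in the gas phase wherever nothing else is named, with each barrier counted from the reactant at its lowest located minimum. For the ordering of the two paths, the blind forecast that the loss of a ketene path would have the lower barrier holds: the barrier in electronic energy above the reactant at its lowest located minimum at ωB97M-V/def2-TZVP//B3LYP-D3(BJ)/def2-SVP in the gas phase on the loss of carbon dioxide path, 51.5 kcal/mol, is higher than that on the loss of a ketene path, 48.7 kcal/mol. The blind forecast of 8.0 kcal/mol for the gap by which the loss of a ketene path would lie below the other, both barriers taken in electronic energy above the reactant at its lowest located minimum at ωB97M-V/def2-TZVP//B3LYP-D3(BJ)/def2-SVP in the gas phase, came out 5.2 kcal/mol too large.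

The saddle points themselves show how each ring comes apart. The bond orders are of Wiberg's kind, in the IAO basis, at B3LYP-D3(BJ)/def2-SVP. Following the ketene loss to its saddle point, the optimised structure has 1.64 Å for C6-C4 and 2.48 Å for C7-O1 at the transition state of the loss of a ketene path. C6-C4 has made 26% of its change in bond order, and C7-O1 has made 88% of its change in bond order. C7-O1 is further along than C6-C4 at the transition state of the loss of a ketene path, and the transition state of the loss of a ketene path is central.

Turning to the other path, the saddle point has 1.80 Å for C6-C7 and 2.15 Å for O1-C4 at the transition state of the loss of carbon dioxide path. C6-C7 has made 43% of its change in bond order, and O1-C4 has made 79% of its change in bond order. At the transition state of the loss of carbon dioxide path, O1-C4 is further along than C6-C7, and the transition state of the loss of carbon dioxide path is late.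

With both saddle points described, the two paths can be set side by side. The loss of a ketene path is favoured over the loss of carbon dioxide path, of the paths computed, and the barrier in electronic energy above the reactant at its lowest located minimum at ωB97M-V/def2-TZVP//B3LYP-D3(BJ)/def2-SVP in the gas phase of the loss of carbon dioxide path lies 2.8 kcal/mol above that of the loss of a ketene path.

Next stand the two product sides, taken as separate molecules. The reaction energy in electronic energy between the separate, relaxed molecules of the two sides at ωB97M-V/def2-TZVP//B3LYP-D3(BJ)/def2-SVP in the gas phase on the loss of carbon dioxide path, 0.3 kcal/mol, is lower than that on the loss of a ketene path, 28.1 kcal/mol.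

The geometry optimisations supply a second pair of barriers, and the barrier in electronic energy above the reactant at its lowest located minimum at B3LYP-D3(BJ)/def2-SVP in the gas phase on the loss of a ketene path, 46.2 kcal/mol, is lower than that on the loss of carbon dioxide path, 48.1 kcal/mol.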